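The drawn structures of `C[N:8](C)[C@]12C[C@@H]3C[C@@](C[C@@H](c4c3cccc4)C2)(C1)C.[Br:5][CH2:3]C=C>>C1[C@@]2(C[C@@H]3c4ccccc4[C@H]1C[C@](C3)([N+:8](C)(C)[CH2:3]C=C)C2)C.[Br-:5]` put two methyl groups and a ring carbon on N8, and Br5, a vinyl group and two hydrogens on C3. That ring carbon bears no hydrogen and is bonded to N8 and to three ring methylene carbons. The drawing shows a displacement of halide from an alkyl halide by a tertiary amine. One bond forms and one breaks: N8-C3 forms and C3-Br5 breaks. In the product, N8 bears four carbon groups and a positive formal charge, and Br5 is a bromide anion. What are the lengths of these two bonds at the transition state, and at what angle do N8, C3 and Br5 stand there? For comparison, the allyl bromide has C3-Br5 of length 1.96 Å at the reactant end of the path. The saddle point shows lengths of 2.01 Å for N8-C3 and 2.59 Å for C3-Br5 in the transition structure, with an angle N8-C3-Br5 of 160° at the transition state. The cationic product has N8-C3 measuring 1.53 Å at the path's end. Throughout, charges and Wiberg bond orders were taken from GFN2-xTB. How far has each of the two bonds changed at the transition state? The computed structure shows an N8-C3 bond order of 0.36 in the transition state beside a C3-Br5 bond order of 0.43. Which partner gives electrons to the other in this structure? The substrate has given up charge at the transition state, and the allyl bromide has taken up charge at the transition state. How high, finally, does the step stand? The neural network potential OrbMol v2 produced the energies and coordinates. The scale is gas-phase free energy (298 K and 1 atm, Grimme's treatment of low modes), from the separate molecules, unless noted. The calculation gives this displacement a barrier of 36.9 kcal/mol. The path began from one initial conformer. The potential approximates ωB97M-V with def2-TZVPD.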